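`CC(N)[N+:2](C)([O-:7])[C:6](C)(C)C`

Let us start at the board with what both reactions share. In each we have an amine oxide: N2 carries a formal positive charge, O7 a formal negative one, and N2 also holds a methyl group and the tert-butyl carbon C6. In each, C6 migrates from nitrogen to oxygen. The bond C6-N2 breaks, the bond C6-O7 forms, and the product is neutral as drawn. For the 1-aminoethyl member we write `CC(N)[N+:2](C)([O-:7])[C:6](C)(C)C>>CC(N)[N:2](C)[O:7][C:6](C)(C)C`, and for the amino member `C[C:6](C)(C)[N+:2](C)(N)[O-:7]>>C[C:6](C)(C)[O:7][N:2](C)N`.

What is changed is the fourth group on N2. In `CC(N)[N+:2](C)([O-:7])[C:6](C)(C)C` a carbon bearing a methyl and an amino group is attached to N2; in `C[C:6](C)(C)[N+:2](C)(N)[O-:7]` the amino nitrogen is attached to N2 directly. The change sits on an atom that gives up a bond, and next to O7, the atom that receives one.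

We put up our questions. What does this exchange do to the barrier? How far has each of the two bonds come at the saddle point? Where does the step end?

For the energies, the level is ωB97M-V/def2-TZVP//B3LYP-D3(BJ)/def2-SVP in the gas phase and the energies are given in electronic energy, unless something else is named; a barrier is counted from the minimum at the reactant end of the path. In the calculation, from the amino member to the 1-aminoethyl member the barrier in electronic energy above the minimum at the reactant end of the path at ωB97M-V/def2-TZVP//B3LYP-D3(BJ)/def2-SVP in the gas phase goes down by 5.3 kcal/mol, from 58.4 kcal/mol to 53.1 kcal/mol.

Now we turn to the transition states, and here bond orders are Wiberg bond orders in the IAO basis, at B3LYP-D3(BJ)/def2-SVP. The varied group stands on N2. The bond to ask about is C6-N2, set against its partner C6-O7. We find that C6-N2 is further along than C6-O7 at the transition state of the 1-aminoethyl member. Likewise, at the transition state of the amino member, C6-O7 is less advanced than C6-N2. As for the place of the saddle point along the path, the transition state is central in both members. Setting the optimised structures side by side, the two members are about the same in the C6-O7 distance, the C6-N2 distance, the mean share of their change in bond order that the two forming and breaking bonds have made and the synchronicity, all at the transition state.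

That leaves the end of the step, the neutral product with C6 on O7. There, the reaction energy in electronic energy between the minima at the two ends of the path at ωB97M-V/def2-TZVP//B3LYP-D3(BJ)/def2-SVP in the gas phase for the 1-aminoethyl member, -21.6 kcal/mol, is lower than that for the amino member, -16.0 kcal/mol.

One more look, at the level of the geometries themselves. The 1-aminoethyl member shows a barrier for the 1-aminoethyl member of 50.9 kcal/mol in electronic energy above the minimum at the reactant end of the path at B3LYP-D3(BJ)/def2-SVP in the gas phase. The amino member shows a barrier for the amino member of 56.1 kcal/mol in electronic energy above the minimum at the reactant end of the path at B3LYP-D3(BJ)/def2-SVP in the gas phase.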